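The discussion starts at the reactant end of the path, where every bond still stands as drawn on the left of `FC(F)(F)c1cccc(-c2cc[c:9]([N+:4]#[C-:2])cc2)c1>>FC(F)(F)c1cccc(-c2cc[c:9]([C:2]#[N:4])cc2)c1`. As drawn, from left to right, this step is a rearrangement of an isocyanide to a nitrile. The reactant is `[C-:2]#[N+:4][c:9]1ccc(-c2cccc(C(F)(F)F)c2)cc1` and the product is `[N:4]#[C:2][c:9]1ccc(-c2cccc(C(F)(F)F)c2)cc1`; both sides hold the same atoms, joined in a different order at one place. In the reactant, two six-membered benzene rings are joined by a single bond. C9 is a carbon of one of these rings, and it stands para to that link. On C9 sits N4, and N4 carries C2: the isocyanide group is attached to the ring through its nitrogen, and C2 is a terminal carbon whose one neighbour is N4. A triple bond joins N4 and C2, and the drawing places a formal positive charge on N4 and a formal negative charge on C2.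

Both ring neighbours of C9 are carbons that each bear a hydrogen, so the groups next to the reacting carbon are two plain ring positions. The ring that holds C9 carries just two substituents, the isocyanide group and the second ring. The trifluoromethyl group stands on that second ring, meta to the link between the rings, and it is attached to none of the reacting atoms.

In this step C9-C2 forms and C9-N4 breaks. At the product end C9 carries C2, C2 carries N4, and N4 is the terminal atom of a cyano group, triply bonded to C2. The drawn product has no formal charges. Both rings, their hydrogens and the trifluoromethyl group are drawn alike on the two sides. The two atoms of the group stay joined to one another as drawn, and what differs is which of them is attached to the ring. The whole change can thus be read at a single carbon: C9 exchanges N4 for C2 as its partner outside the ring.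

A bond's progress is the share made of its change in Wiberg bond order from end to end of the path; the energies, electronic, in the gas phase, at B3LYP-D3(BJ)/def2-SVP, count from the minimum at the reactant end of the path. 42.0 kcal/mol up to the saddle point, -19.3 kcal/mol from end to end of the path. The saddle point in numbers: C9-C2 1.63 Å (bond order 0.69) and C9-N4 1.78 Å (bond order 0.45). There the two forming and breaking bonds have come 61% of their way on the mean; in its class, 195 steps computed alike, the median is 61% and eight of ten lie between 53% and 62%: this step lies at that median. Three classes, computed alike and ordered by their median reaction energies, each with that median and, behind it, the median of how far the bonds have come at its saddle points: 3,848 steps of the kind a Diels-Alder reaction: -34.9 kcal/mol, 35%; this step's own class, 195 steps: -19.3 kcal/mol, 61%; 158 steps of the kind a loss of carbon monoxide from a furan-2,3-dione to an alpha-oxoketene: +18.8 kcal/mol, 69%. Eight of ten or more of the steps of this step's class keep within 8 points of its median; allow for as much on a next step of the class.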